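`CC(C)(C)[C:1]#[N+:2][S-:9].CS[CH:3]=[CH2:8]>>CS[C@@H:3]1[S:9][N:2]=[C:1](C(C)(C)C)[CH2:8]1`

`[CH:1]#[N+:2][S-:9].CS[CH:3]=[CH2:8]>>CS[C@@H:3]1[S:9][N:2]=[CH:1][CH2:8]1`

Taken from left to right as drawn, the one reaction is a 1,3-dipolar cycloaddition of a nitrile sulfide to an alkene and so is the other.

One group separates the two reactions: C1 carries a tert-butyl group in the tert-butyl member and a hydrogen atom in the hydrogen member. The left-hand side of each reaction holds two separate molecules. One is the nitrile sulfide, a chain of C1, N2 and S9 with a triple bond C1-N2, a formal positive charge on N2 and a formal negative charge on S9. The other is the alkene, whose double bond C8-C3 has the methylthio group on C3 and a methylene end at C8. The right-hand side of each reaction holds one molecule, a five-membered ring of C1, N2, S9, C3 and C8. Two bonds are present there that the left-hand side does not have: C1-C8 forms and S9-C3 forms. In both members C8-C3 drops to a single bond, C1-N2 drops to a double bond, and the formal charges on N2 and S9 are gone. On each side of each reaction, the varied group is attached directly to C1, an atom whose bonds change: C1 is an end of both C1-N2 and the new bond C1-C8.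

One definition serves both members: right-hand side less left-hand side, taken between the separate, relaxed molecules of the two sides; two reaction energies within 1.0 kcal/mol of each other are too close to call; otherwise the more negative one is named as the lower; what is compared throughout is the electronic reaction energy at B3LYP-D3(BJ)/def2-SVP; structures are not part of the comparison: reactants and products are the gas-phase ones in both media.

The reaction energies in the gas phase are -46.1 kcal/mol (the tert-butyl member) and -48.3 kcal/mol (the hydrogen member); the hydrogen member's reaction energy is the lower of the two, by 2.2 kcal/mol.

The tert-butyl member has a reaction energy of -42.7 kcal/mol in a conductor-like polarizable continuum model of acetonitrile, the hydrogen member one of -46.0 kcal/mol; the difference comes to 3.3 kcal/mol, and the lower value belongs to the hydrogen member.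

The difference, the hydrogen member's reaction energy less the tert-butyl member's, is what a formal exchange would cost or give: the hydrogen member's reaction forwards together with the tert-butyl member's backwards.

From the gas phase to the conductor-like model of acetonitrile, +3.4 kcal/mol is the shift of the tert-butyl member's reaction energy and +2.3 kcal/mol that of the hydrogen member's; the difference reads -2.2 kcal/mol in the gas phase and -3.3 kcal/mol in the conductor-like model of acetonitrile and so changes by 1.1 kcal/mol.

Within the class (1,131 counted pairs from 621 reactions), a reaction energy shifts by 2.7 kcal/mol in the median, a difference by 0.8 kcal/mol (sizes only); eight in ten differences change by 1.6 kcal/mol at most; a lower member can be named in the gas phase in 879 pairs: in the conductor-like model of acetonitrile the same member is lower in 811, the other in 2, and the call is too close in 66; this pair was itself counted.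

If a further pair from the class is to be judged, the difference in the gas phase is kept as the estimate in the conductor-like model of acetonitrile, with 1.6 kcal/mol either way covering eight cases out of ten; in 811 of the 879 ranked pairs the lower member stays the same; for a single reaction energy the median shift is 2.7 kcal/mol, two times the difference's 0.8 kcal/mol or more; the counts compare one setting with the other and give no verdict on the continuum model.

Held against that rule, this pair's difference changes by 1.1 kcal/mol, within the rule's 1.6 kcal/mol; in the gas phase as in the conductor-like model of acetonitrile, the lower reaction energy belongs to the hydrogen member.

How often such an estimate holds was counted on some computed cases of the class; for further cases it may hold less often.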